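What could the forecaster see? The two drawn structures, the list of bonds that change, the method and the medium. It saw no energy, no geometry and no bond order. I keep that in mind and read the structures myself.

The reactant is `C[C@@:6](N)(C[N:5]=[C:2](N)N)[OH:4]`. C6 bears a methyl group, an amino group, the hydroxyl oxygen O4 and a methylene group. That methylene group is bonded to N5. N5 is double-bonded to C2, and C2 bears two amino groups. The product is `C[C@@:6]1(N)C[N:5]1[C:2](N)(N)[OH:4]`. There C6, the methylene carbon and N5 make a three-membered ring. O4 sits on C2 in the product. So I can write down the changes. C6-O4 breaks. C2-O4 forms. C6-N5 forms. C2-N5 drops to a single bond. The reacting atoms C6, O4, C2 and N5 make a ring of four.

Now the forecaster's reasoning. The forecaster reasoned that the small ring in the product would cost energy. It reasoned that C2 would give up the delocalisation it shares with its three nitrogen neighbours. The forecaster concluded that the product should lie above the reactant. It inferred that the transition state should therefore be late, with C2-O4 partly made and C6-N5 close to its final length. The forecaster thought the amino group on C6 could steady the positive charge left as O4 departs. It judged that a four-centred shift in the gas phase would nonetheless demand a considerable climb.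

I turn to the saddle point itself, geometry before energy. The calculation gives 2.43 Å for C6-N5 and 1.53 Å for C2-O4 and 2.42 Å for C6-O4 at the transition state. Lengths alone tell me only so much. I want bond orders, and I fix what the words mean: the bond orders are of Wiberg's kind, in the IAO basis and the charges are IAO charges, at B3LYP-D3(BJ)/def2-SVP on the data set's geometries. The calculation then gives a C6-N5 bond order of 0.11 at the transition state and a C2-O4 bond order of 0.77. For the breaking bond it gives a C6-O4 bond order of 0.10, and for the guanidine bond a C2-N5 bond order of 1.16. On the share of each change: C6-N5 has made 12% of its change in bond order, and C2-O4 has made 82% of its change in bond order. For the breaking bond, C6-O4 has made 89% of its change in bond order. I set the ring closure beside the oxygen's new bond: C2-O4 is further along than C6-N5 at the transition state. As an average, the three forming and breaking bonds have made 61% of their change in bond order on average at the transition state. The calculation also gives a synchronicity of 0.60 at the transition state.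

Where does the charge sit? The calculation gives a charge of 0.31 e on C6 at the transition state and a charge of -0.62 e on O4. On the other two ring atoms it gives a charge of 0.47 e on C2 and a charge of -0.64 e on N5.

Now I need energies, and a convention comes with them: barriers are counted from the reactant as the data set optimised it on its own; unless something else is named they are given in electronic energy, in the gas phase, at B3LYP-D3/TZVP. The RGD1 data set reports no path followed from this saddle point at a DFT level; it assigned the saddle point to this reaction with a trained classifier; the energies, at B3LYP-D3/TZVP, are the set's own, and the bond orders and charges are ours, at B3LYP-D3(BJ)/def2-SVP on the set's geometries. How high is the climb? The calculation gives a 63.7 kcal/mol barrier in electronic energy at B3LYP-D3/TZVP in the gas phase (above the reactant as the data set optimised it on its own). Where does the product stand? The calculation gives a reaction energy in electronic energy at B3LYP-D3/TZVP in the gas phase (between the molecules of the two sides, each as the data set optimised it on its own) that comes to 31.8 kcal/mol. For the way back it gives a reverse barrier in electronic energy at B3LYP-D3/TZVP in the gas phase (above the product as the data set optimised it on its own) that comes to 31.9 kcal/mol.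

Now the verdicts, item by item. On the barrier: the blind forecast of 46.0 kcal/mol for the barrier in electronic energy at B3LYP-D3/TZVP in the gas phase (above the reactant as the data set optimised it on its own) came out 17.7 kcal/mol too low. On the ring-closing bond: the blind forecast of 1.85 Å for C6-N5 at the transition state came out 0.58 Å too short. On the oxygen's new bond: the forecast of 1.95 Å for C2-O4 came out 0.42 Å too long. On the look of the saddle point: the blind forecast that the transition state would be late holds: this is a late transition state.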